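`C[Si](C)(C)[C:1](=[CH2:7])[CH2:3][O:8][S@@:2](C)=O>>C[Si](C)(C)[C:1]([CH2:7][S:2](C)(=O)=[O:8])=[CH2:3]`

`CC(C)(C)O[C:1](=[CH2:7])[CH2:3][O:8][S@:2](C)=O>>CC(C)(C)O[C:1]([CH2:7][S:2](C)(=O)=[O:8])=[CH2:3]`

Read from left to right, both reactions drawn here are of one class: each is a [2,3] rearrangement of an allyl sulfinate to an allyl sulfone.

One change separates the two structures: the group on C1, a trimethylsilyl group in the trimethylsilyl member and a tert-butoxy group, bonded through its oxygen, in the tert-butoxy member. Everything else is common to both. Each reactant has a terminal alkene, C7 double-bonded to C1, and C1 also carries the methylene carbon C3. C3 is bonded to O8, and O8 to the sulfur S2, which holds a methyl group and a second oxygen, doubly bonded. The same bonds change in both reactions. C7-S2 forms and C3-O8 breaks. C7-C1 drops to a single bond, C1-C3 rises to a double bond and O8-S2 rises to a double bond. Note for later: the changed group stands on neither end of the new bond or the broken one. It sits on C1, next to C3 and C7, the two carbons where a bond is lost and a bond is made. Each product is a methyl sulfone: S2 holds C7, the methyl group and two doubly bonded oxygens. C3 is now the terminal methylene of the alkene, and C7 links C1 to the sulfone.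

The zero of both barriers is the reactant at its lowest located minimum; no lower barrier is named where the two lie within 1.0 kcal/mol; both levels use one set of geometries, optimised at B3LYP-D3(BJ)/def2-SVP; the barriers are given in electronic energy, in the gas phase.

At M06-2X/def2-TZVP, the trimethylsilyl member has a barrier of 35.9 kcal/mol and the tert-butoxy member one of 44.5 kcal/mol: the trimethylsilyl member has the lower barrier, by 8.6 kcal/mol.

At ωB97M-V/def2-TZVP the barrier is 34.6 kcal/mol for the trimethylsilyl member and 43.2 kcal/mol for the tert-butoxy member: the trimethylsilyl member has the lower barrier, by 8.6 kcal/mol.

Between M06-2X/def2-TZVP and ωB97M-V/def2-TZVP the two barriers move by -1.3 kcal/mol (the trimethylsilyl member) and -1.3 kcal/mol (the tert-butoxy member): taken as the tert-butoxy member's barrier less the trimethylsilyl member's, the gap is +8.6 kcal/mol before the change and after, the same to the tenth.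

Across 69 counted pairs of 54 reactions in this class, the same change of level moves a barrier by 1.3 kcal/mol in the median and a pair's gap by 0.2 kcal/mol, sizes without sign; eight of ten gaps move by 0.5 kcal/mol or less; the order that is called at M06-2X/def2-TZVP, in 46 pairs, stands at ωB97M-V/def2-TZVP in 40, is turned round in none and is too close to call in 6; the class's count takes in this pair too.

Where a further pair of the class comes in, the gap at M06-2X/def2-TZVP stands for the gap at ωB97M-V/def2-TZVP, give or take 0.5 kcal/mol in eight cases of ten; a single barrier is another matter: its median move, 1.3 kcal/mol, is at least twice the gap's, 0.2 kcal/mol; none of these numbers says how accurate either level is.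

This pair's gap moves by 0.0 kcal/mol, within the allowance of 0.5 kcal/mol; the order of the two holds, with the trimethylsilyl member the lower at M06-2X/def2-TZVP as at ωB97M-V/def2-TZVP.

How often such an estimate holds was counted on some computed cases of the class; for further cases it may hold less often.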